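`COC(=O)[N:2]=[N+:1]=[N-:5].C[CH:8]=[CH2:3]>>COC(=O)[N:2]1[N:1]=[N:5][C@H:8](C)[CH2:3]1`

`COC(=O)[N:2]=[N+:1]=[N-:5].CO[CH:8]=[CH2:3]>>COC(=O)[N:2]1[N:1]=[N:5][C@@H:8](OC)[CH2:3]1`

Read from left to right, both reactions drawn here are of one class: each is a 1,3-dipolar cycloaddition of an azide to an alkene.

In the methyl member and the methoxy member alike, the azide is one and the same molecule: N2 carries the ester group, N1 is the central nitrogen with a formal positive charge, and N5 is the terminal nitrogen with a formal negative charge. Each alkene likewise presents a methylene end, C3, joined by a double bond to C8. Two bonds form in both reactions: N2-C3 and N5-C8. The C3-C8 double bond drops to a single bond, and the N2-N1 double bond drops to a single bond. No pair of atoms joined in the reactants comes apart as drawn. The single group that differs stands on C8, an atom that gains a bond: a methyl group in the methyl member, whose alkene is propene, and a methoxy group, bound through its oxygen, in the methoxy member, whose alkene is methyl vinyl ether. Each product is a triazoline, a ring of five atoms running N2, N1, N5, C8, C3, with a double bond between N1 and N5. In it the ester group stays on N2, C3 is a methylene carbon, and C8 carries the methyl or methoxy group beside one hydrogen as a new stereocentre.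

The level and the medium stay the same throughout: B3LYP-D3(BJ)/def2-SVP, in the gas phase; which barrier is the lower is said only for gaps over 1.0 kcal/mol; the two barriers have one kind of zero: the separated molecules; both kinds of energy are asked on one set of geometries, optimised at B3LYP-D3(BJ)/def2-SVP, with the harmonic frequencies from there; the free energies are for 298.15 K, each molecule taken as an ideal gas at 1 atm; from two separated molecules a barrier in free energy also counts the free motion that is lost when the two move as one at the saddle point, which the electronic energy leaves out.

The barriers in electronic energy are 13.9 kcal/mol for the methyl member and 17.4 kcal/mol for the methoxy member: the two lie 3.5 kcal/mol apart, and the methyl member has the lower barrier.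

The methyl member's barrier stands at 26.7 kcal/mol and the methoxy member's at 29.5 kcal/mol in free energy: the methyl member has the lower one, by 2.8 kcal/mol.

The methyl member's barrier moves by +12.8 kcal/mol from electronic energy to free energy, the methoxy member's by +12.1 kcal/mol; the gap, the methoxy member's barrier less the methyl member's, goes from +3.5 kcal/mol to +2.8 kcal/mol: a move of 0.7 kcal/mol.

Across 490 counted pairs of 505 reactions in this class, the median size of a barrier's move is 13.8 kcal/mol, that of a gap's move 0.5 kcal/mol; 1.0 kcal/mol or less holds for eight of ten gaps; where the gap is called in electronic energy, in 278 pairs, the order holds in free energy in 222, turns in none and is too close to call in 56; this pair is among those counted.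

Should a further pair of this class come up, the gap in electronic energy carries over to free energy as it is, within 1.0 kcal/mol in eight cases of ten; a barrier by itself moves by 13.8 kcal/mol in the median, at least twice as far as a gap (0.5 kcal/mol); how true the harmonic treatment is lies outside these numbers.

This pair's gap moves by 0.7 kcal/mol, within the 1.0 kcal/mol that eight of ten keep; the pair's order holds: the methyl member has the lower barrier in electronic energy and in free energy.

How often such an estimate holds was counted on some computed cases of the class; for further cases it may hold less often.

Outside that comparison, on the same geometries, the more reliable ωB97M-V/def2-TZVP gives electronic barriers of 21.1 kcal/mol for the methyl member and 25.3 kcal/mol for the methoxy member.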